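Let us put the step on the board and take our time with it: `O=[C:7]1[CH:8]=[C:5](C(F)(F)F)[C@H:3]1C(F)F>>O=[C:7]=[CH:8]/[C:5](C(F)(F)F)=[CH:3]/C(F)F`. The molecule on the left holds a four-membered ring with a carbonyl group in it. C7 is the carbonyl carbon. C8 carries one hydrogen and is joined by the drawn double bond to C5. C5 carries the trifluoromethyl group. C3 is the stereocentre: it carries one hydrogen and the difluoromethyl group, and it is bonded to both C5 and C7. So each of the two fluorinated groups sits on a ring carbon, and those two ring carbons are neighbours.

Now we compare the two sides. C7-C3 breaks, and the ring is open on the right. C7-C8 rises to a double bond. C5-C3 rises to a double bond. C8-C5 drops to a single bond. C7 keeps its oxygen and C3 keeps its difluoromethyl group.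

As drawn, from left to right, this step is an electrocyclic ring opening of a cyclobutenone to a vinylketene.

What do we want to know? How high is the barrier between these two ends? From which point do we start the count? And how far does the number move when the structures stay as they are and only the energy method or the surrounding medium changes?

We need our terms on the board: the level is ωB97M-V/def2-TZVP//B3LYP-D3(BJ)/def2-SVP in the gas phase and the energies are given in electronic energy, unless something else is named; a barrier is counted from the reactant at its lowest located minimum. For the climb from left to right, the calculation finds a barrier of 28.7 kcal/mol in electronic energy above the reactant at its lowest located minimum at ωB97M-V/def2-TZVP//B3LYP-D3(BJ)/def2-SVP in the gas phase. We can also start the count where the path itself begins, and there we read a barrier of 27.8 kcal/mol in electronic energy above the minimum at the reactant end of the path at ωB97M-V/def2-TZVP//B3LYP-D3(BJ)/def2-SVP in the gas phase.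

Next we leave the structures alone and write the levels side by side.

The barrier in electronic energy above the reactant at its lowest located minimum in the gas phase, always with the saddle point and the minima on both sides as optimised at B3LYP-D3(BJ)/def2-SVP, comes to 26.1 kcal/mol at B3LYP-D3(BJ)/def2-SVP, 26.3 kcal/mol at B3LYP-D3(BJ)/6-31G(d), 31.4 kcal/mol at ωB97X-D/def2-SVP and 28.7 kcal/mol at ωB97M-V/def2-TZVP.

We take the entries one at a time against the level that supplied the geometries. Here is the second entry. In electronic energy in the gas phase, the change from B3LYP-D3(BJ)/def2-SVP to B3LYP-D3(BJ)/6-31G(d)//B3LYP-D3(BJ)/def2-SVP moves the barrier, counted from the reactant at its lowest located minimum, by 0.2 kcal/mol, which counts as about the same. Now we turn to the third entry. In electronic energy in the gas phase, the change from B3LYP-D3(BJ)/def2-SVP to ωB97X-D/def2-SVP//B3LYP-D3(BJ)/def2-SVP raises the barrier, counted from the reactant at its lowest located minimum, by 5.3 kcal/mol.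

Last, we surround the same structures with a continuum and see how the count moves. Two models of one solvent come up on the board. Going from the gas phase to a conductor-like polarizable continuum model of acetonitrile at B3LYP-D3(BJ)/def2-SVP, in electronic energy, moves the barrier, counted from the reactant at its lowest located minimum, by 1.0 kcal/mol, which counts as about the same. Going from the gas phase to the SMD (solvation model based on density) continuum model of acetonitrile at B3LYP-D3(BJ)/def2-SVP, in electronic energy, raises the barrier, counted from the reactant at its lowest located minimum, by 1.3 kcal/mol. One model of a second solvent joins them. Going from the gas phase to a conductor-like polarizable continuum model of toluene at B3LYP-D3(BJ)/def2-SVP, in electronic energy, moves the barrier, counted from the reactant at its lowest located minimum, by 0.6 kcal/mol, which counts as about the same.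

Where does the step lead? The step ends with a reaction energy in electronic energy between the minima at the two ends of the path at ωB97M-V/def2-TZVP//B3LYP-D3(BJ)/def2-SVP in the gas phase that comes to -1.4 kcal/mol. We also write down a reaction energy in electronic energy between the minima at the two ends of the path at B3LYP-D3(BJ)/def2-SVP in the gas phase that comes to -3.2 kcal/mol.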